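`CCC(=O)c1cccc([C:6]#[N+:4][S-:3])c1.Br[C:9]#[CH:5]`

Two bonds have to be made: C6-C9 and S3-C5. No bond breaks as drawn. I write the whole reaction out, so that I can read it atom by atom: `CCC(=O)c1cccc([C:6]#[N+:4][S-:3])c1.Br[C:9]#[CH:5]>>CCC(=O)c1cccc(-[c:6]2[n:4][s:3][cH:5][c:9]2Br)c1`. As drawn, from left to right, this step is a 1,3-dipolar cycloaddition of a nitrile sulfide to an alkyne.

I take the left side now. In `CCC(=O)c1cccc([C:6]#[N+:4][S-:3])c1` the reacting chain runs C6, N4, S3. N4 carries a formal positive charge and S3 a formal negative charge. C6 carries the aryl ring with its ketone side chain. In `[CH:5]#[C:9]Br` C9 holds the bromine and C5 holds the hydrogen. C6 and S3 are the two ends of the chain, and C9 and C5 are the two ends of the triple bond. So C6 goes to the carbon with the bromine, and S3 goes to the carbon with the hydrogen. I commit to that map of the atoms.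

I check it against the right side. `CCC(=O)c1cccc(-[c:6]2[n:4][s:3][cH:5][c:9]2Br)c1` has a new five-membered ring, with sulfur and nitrogen as neighbours. The aryl ring stays on C6, the bromine on C9 and the hydrogen on C5. N4 keeps both its neighbours, C6 and S3. C9 and C5 stay bonded to each other. C6-N4 and C9-C5 are triple bonds on the left, and on the right both stand inside the ring.

Two matters stay open: the height of the climb and the place of its top. I fix the conventions for the numbers now. The level is B3LYP-D3(BJ)/def2-SVP in the gas phase and the energies are given in electronic energy, unless something else is named; a barrier is counted from the complex of the two partners. Bond orders are Wiberg bond orders in the IAO basis.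

Where does the transition state lie? The transition state lies at 23% of the stretch of the path in which the bonds change. At that spot I read C6-C9 and S3-C5. 23% into the stretch of the path in which the bonds change, the electronic energy at B3LYP-D3(BJ)/def2-SVP in the gas phase stands at 15.5 kcal/mol above the complex of the two partners; C6-C9 is 2.40 Å long (bond order 0.20), S3-C5 is 2.67 Å long (0.25).

How high is the climb? The calculation puts a barrier in electronic energy above the complex of the two partners at B3LYP-D3(BJ)/def2-SVP in the gas phase that comes to 15.5 kcal/mol. Beside it stands a barrier in electronic energy above the complex of the two partners at ωB97M-V/def2-TZVP//B3LYP-D3(BJ)/def2-SVP in the gas phase that comes to 17.3 kcal/mol.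

How far have the bond changes come at the top? Judged by how far the bond changes have come, the transition state is early. The path has a single stage.

Next I return to C6-C9 and S3-C5. 75% into the stretch of the path in which the bonds change, the electronic energy at B3LYP-D3(BJ)/def2-SVP in the gas phase stands at 36.3 kcal/mol below the complex of the two partners; C6-C9 is 1.59 Å long (bond order 1.02), S3-C5 is 2.20 Å long (0.91).

The point at 75% of that stretch is not the path's end: its energy stands 39.7 kcal/mol above the minimum at the product end of the path. In the calculation, the step carries a -76.0 kcal/mol reaction energy in electronic energy between the minima at the two ends of the path at B3LYP-D3(BJ)/def2-SVP in the gas phase. With the geometries unchanged, a better level, ωB97M-V/def2-TZVP, gives this step a reaction energy of -84.8 kcal/mol.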